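`C1C[N+:4]([O-:3])=[CH:5]C1.C[C:1](C=O)=[CH2:6]>>C[C@@:1]1(C=O)[C@H:5]2CCC[N:4]2[O:3][CH2:6]1`

`C1C[N+:4]([O-:3])=[CH:5]C1.C[C:1]([N+](=O)[O-])=[CH2:6]>>C[C@@:1]1([N+](=O)[O-])[C@H:5]2CCC[N:4]2[O:3][CH2:6]1`

The two reactions shown share their class: either one, taken from left to right as drawn, is a 1,3-dipolar cycloaddition of a nitrone to an alkene.

The formyl member and the nitro member differ in one group: C1 carries a formyl group in the formyl member and a nitro group in the nitro member. The left-hand side of each reaction holds two molecules. One, in both members, is a nitrone: a five-membered ring containing N4, which bears a positive formal charge, is double-bonded to C5 and is single-bonded to O3, and O3 bears a negative formal charge. The other is an alkene with a double bond between C1 and C6, in which C6 is a methylene end and C1 bears a methyl group and the changed group. The right-hand side of each reaction holds one molecule with two fused five-membered rings, which share N4 and C5; the new ring runs through C1, C5, N4, O3 and C6. In both members, C5-C1 and O3-C6 form. C5-N4 drops to a single bond, and C1-C6 drops to a single bond. The formal charges on N4 and O3 are gone. The changed group stands directly on C1 on both sides: on an alkene carbon on the left-hand side, and on the right-hand side on a ring carbon bonded to C5 and C6.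

Structures are not part of the comparison: reactants and products are those of B3LYP-D3(BJ)/def2-SVP, and so are the harmonic frequencies; reaction energies are ranked with their signs, the more negative being the lower, and not ranked at 1.0 kcal/mol or less apart; both reaction energies are defined alike: the difference between the separate, relaxed molecules of the two sides, with the left-hand side subtracted; the reaction energies compared come from the single level B3LYP-D3(BJ)/def2-SVP, for the gas phase; zero-point correction means adding, for each molecule, the energy that its harmonic vibrations keep at absolute zero. The formyl member's reaction energy in electronic energy amounts to -21.2 kcal/mol, the nitro member's to -26.1 kcal/mol; the difference comes to 4.9 kcal/mol, and the lower value belongs to the nitro member. In the zero-point-corrected energy the formyl member shows a reaction energy of -17.2 kcal/mol, the nitro member one of -21.9 kcal/mol; the nitro member's reaction energy is the lower of the two, by 4.7 kcal/mol. The nitro member's reaction energy less the formyl member's equals the energy of an exchange on paper, in which the nitro member's reaction runs forwards and the formyl member's backwards. The step from electronic energy to the zero-point-corrected energy changes the reaction energy of the formyl member by +4.0 kcal/mol and that of the nitro member by +4.2 kcal/mol; the difference between the two changes by 0.2 kcal/mol, from -4.9 kcal/mol to -4.7 kcal/mol. The count for this class covers 542 pairs built from 654 reactions: the median shift of a reaction energy is 4.2 kcal/mol in size, the median change of a difference 0.3 kcal/mol; eight in ten differences change by 0.5 kcal/mol or less; 389 pairs can be ranked in electronic energy, and in the zero-point-corrected energy the ranking is unchanged in 383, reversed in none and lost, as too close, in 6; this pair was itself counted for the class. If a pair is a new one of this class, take the difference as it stands in electronic energy and use that value in the zero-point-corrected energy: eight pairs out of ten stay within 0.5 kcal/mol; the lower member stays the lower in 383 of 389 pairs that can be ranked; for a single reaction energy the median shift is 4.2 kcal/mol: at least twice a difference's 0.3 kcal/mol; what is measured is the change of the kind of energy, not the error of the harmonic treatment. Held against that rule, this pair's difference changes by 0.2 kcal/mol, within the rule's 0.5 kcal/mol; the ranking is the same both times: the nitro member lies lower in electronic energy and in the zero-point-corrected energy.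

How often such an estimate holds was counted on some computed cases of the class; for further cases it may hold less often.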